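Let's start by reading off the groups that you can see on and next to the reacting atoms in this reaction: `C[S:3]c1cc(F)cc(F)c1.C[C:8](=[O:4])[O:9][OH:7]>>C[S@:3](c1cc(F)cc(F)c1)=[O:7].C[C:8]([OH:4])=[O:9]`. As drawn, from left to right, this step is an oxidation of a sulfide or thiophene at sulfur by a peracid.

What sits on the sulfur? In the sulfide on the left, S3 bears two groups: a methyl group and a six-membered aromatic ring. That ring carries two fluorine atoms, each meta to the ring carbon joined to S3, so neither fluorine stands on a carbon next to that ring carbon.

And the peracid? Here you should follow the chain of atoms. C8 bears a methyl group, a double bond to O4 and a single bond to O9. O9 is joined to O7, and O7 bears H7. You therefore have a peroxide link, O7-O9, with the hydrogen at its outer end and the carbonyl group at its inner end.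

Which bonds change? Count them with me: two bonds form and two break. S3-O7 forms, which gives the sulfur a new partner, the outer oxygen of the peroxide link. O7-O9 breaks. O7-H7 breaks as well, and H7-O4 forms, which places the hydrogen on the former carbonyl oxygen. O9-C8 rises to a double bond, and C8-O4 drops to a single bond.

What is new on the right? S3 now bears O7 as a sulfoxide oxygen, and it is drawn with a defined configuration. The peracid has become acetic acid, with O4 as its hydroxyl oxygen.

Both barriers are electronic energies in the gas phase, counted from the separated molecules, on geometries from B3LYP-D3(BJ)/def2-SVP. The barrier of this step: 11.6 kcal/mol at B3LYP/def2-SVP; 7.6 kcal/mol at B3LYP-D3(BJ)/def2-SVP; the move, -4.0 kcal/mol. In its class, 68 steps computed alike, the same change comes to -3.8 kcal/mol in the median and to between -5.6 kcal/mol and -3.2 kcal/mol in eight of ten: this step lies inside that span. What to allow for on a next step of this class computed alike: 1.8 kcal/mol around the barrier at B3LYP/def2-SVP with the class's median added, as in eight of ten or more of these steps. This step's own sum, 7.8 kcal/mol, misses its barrier at B3LYP-D3(BJ)/def2-SVP by 0.2 kcal/mol: within the allowance; with nothing added the two barriers lie 4.0 kcal/mol apart; this step is one of the 68 steps counted.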